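The furan ring of `Br[c:6]1[cH:5][cH:1][cH:7]o1` carries bromine on C6, next to the ring oxygen; C7, the other carbon next to that oxygen, bears hydrogen, and C5 and C1 complete the ring. The dienophile `[CH2:9]=[C:2](F)C(=O)OC` has fluorine and the ester group on one carbon, C2, and its other alkene carbon, C9, is a bare methylene end. C6 and C7 are the two diene termini and C2 and C9 the two dienophile carbons, so two pairings are open. The ortho pairing forms C6-C2 and C7-C9; the meta pairing forms C6-C9 and C7-C2. Each pairing comes as an endo path and an exo path, four paths in all. The endo ortho path is `Br[c:6]1o[cH:7][cH:1][cH:5]1.COC(=O)[C:2](F)=[CH2:9]>>COC(=O)[C@@:2]1(F)[C@:6]2(Br)O[C@@H:7]([CH:1]=[CH:5]2)[CH2:9]1`, and the endo meta path is `Br[c:6]1o[cH:7][cH:1][cH:5]1.COC(=O)[C:2](F)=[CH2:9]>>COC(=O)[C@:2]1(F)[C@H:7]2O[C@:6](Br)([CH:5]=[CH:1]2)[CH2:9]1`. In each path C5-C1 rises to a double bond, while C6-C5, C1-C7 and the bond between C2 and C9 drop to single bonds. At each transition state the reacting atoms form a ring of six atoms, and the ester carbonyl group is s-cis to the reacting C2-C9 double bond.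

From the structures the forecaster reasoned that the bromine on C6 would feed electron density into the furan ring and make the remote terminus C7 its most nucleophilic carbon. The forecaster judged that C9 would be the most electrophilic carbon of the dienophile because the fluorine and the ester group on C2 would pull density off the double bond. The pairing of C7 with C9 should therefore be the best matched, and the meta pairing would misalign the frontier orbitals and cost energy. The forecaster expected that each endo path would have a barrier below that of its exo partner, and that this gap would be smaller than the gap between the two pairings.

The level is ωB97M-V/def2-TZVP//B3LYP-D3(BJ)/def2-SVP in the gas phase and the energies are given in electronic energy, unless something else is named; a barrier is counted from the separated molecules. The blind forecast that the barriers would rise in the order the endo ortho path, the exo ortho path, the endo meta path and the exo meta path stays open: the calculation does not settle it: in rising order of the barrier in electronic energy above the separated molecules at ωB97M-V/def2-TZVP//B3LYP-D3(BJ)/def2-SVP in the gas phase: the endo ortho path, 19.6 kcal/mol, and the endo meta path, 19.7 kcal/mol, and the exo ortho path, 19.7 kcal/mol, and the exo meta path, 19.8 kcal/mol, about the same.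

Within the ortho pair, the barrier in electronic energy above the separated molecules at ωB97M-V/def2-TZVP//B3LYP-D3(BJ)/def2-SVP in the gas phase of the endo ortho path and that of the exo ortho path lie 0.1 kcal/mol apart, which counts as about the same, and the endo ortho path and the exo ortho path lie too close to name a winner. Across the two pairings, the barrier in electronic energy above the separated molecules at ωB97M-V/def2-TZVP//B3LYP-D3(BJ)/def2-SVP in the gas phase of the endo ortho path and that of the endo meta path lie 0.1 kcal/mol apart, which counts as about the same. For the exo meta path, the barrier in electronic energy above the separated molecules at ωB97M-V/def2-TZVP//B3LYP-D3(BJ)/def2-SVP in the gas phase of the exo meta path and that of the endo ortho path lie 0.2 kcal/mol apart, which counts as about the same. The four paths span a range of 0.2 kcal/mol between the lowest and the highest value of the barrier in electronic energy above the separated molecules at ωB97M-V/def2-TZVP//B3LYP-D3(BJ)/def2-SVP in the gas phase in the series.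

Next come the two forming bonds at each transition state, and by bond order is meant the Wiberg bond order in the IAO basis, at B3LYP-D3(BJ)/def2-SVP. For the endo meta path, C6-C9 stands at 53% of its change in bond order at the transition state of the endo meta path, and C7-C2 stands at 35% of its change in bond order. On average the two forming bonds stand at 44% of their change in bond order. The exo ortho path forms the other pair of bonds: C6-C2 stands at 28% of its change in bond order at the transition state of the exo ortho path, and C7-C9 stands at 56% of its change in bond order. C7-C9 is further along than C6-C2 at the transition state of the exo ortho path, and on average the two forming bonds stand at 42% of their change in bond order at the transition state of the exo ortho path. The exo meta path has the bonds of the endo meta path again: C6-C9 stands at 53% of its change in bond order at the transition state of the exo meta path, and C7-C2 stands at 33% of its change in bond order. On average the two forming bonds stand at 43% of their change in bond order. The endo ortho path has the bonds of the exo ortho path: C6-C2 stands at 30% of its change in bond order at the transition state of the endo ortho path, and C7-C9 stands at 56% of its change in bond order. At the transition state of the endo ortho path, C7-C9 is further along than C6-C2, and on average the two forming bonds stand at 43% of their change in bond order at the transition state of the endo ortho path.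

One figure sets the four paths side by side. In rising order of the synchronicity at the transition state: the exo ortho path, 0.68, and the endo ortho path, 0.70, about the same; the exo meta path, 0.76, and the endo meta path, 0.79, about the same. As for the position along the path, the transition state is central in all four paths.

The products differ in their pairing and in their arrangement. The product `COC(=O)[C@@]1(F)C[C@@]2(Br)C=C[C@@H]1O2` comes with a reaction energy on the endo meta path of -16.9 kcal/mol in electronic energy between the separate, relaxed molecules of the two sides at ωB97M-V/def2-TZVP//B3LYP-D3(BJ)/def2-SVP in the gas phase. The product `COC(=O)[C@]1(F)C[C@H]2C=C[C@]1(Br)O2` comes with a reaction energy on the exo ortho path of -15.8 kcal/mol in electronic energy between the separate, relaxed molecules of the two sides at ωB97M-V/def2-TZVP//B3LYP-D3(BJ)/def2-SVP in the gas phase. The product `COC(=O)[C@]1(F)C[C@@]2(Br)C=C[C@@H]1O2` comes with a reaction energy on the exo meta path of -16.8 kcal/mol in electronic energy between the separate, relaxed molecules of the two sides at ωB97M-V/def2-TZVP//B3LYP-D3(BJ)/def2-SVP in the gas phase. The product `COC(=O)[C@]1(F)C[C@@H]2C=C[C@@]1(Br)O2` comes with a reaction energy on the endo ortho path of -15.6 kcal/mol in electronic energy between the separate, relaxed molecules of the two sides at ωB97M-V/def2-TZVP//B3LYP-D3(BJ)/def2-SVP in the gas phase.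

A second set of barriers comes with the optimised structures themselves. The calculation has a barrier on the endo meta path of 16.2 kcal/mol in electronic energy above the separated molecules at B3LYP-D3(BJ)/def2-SVP in the gas phase. Beside it stands a barrier on the exo ortho path of 14.8 kcal/mol in electronic energy above the separated molecules at B3LYP-D3(BJ)/def2-SVP in the gas phase. Alongside these comes a barrier on the exo meta path of 15.8 kcal/mol in electronic energy above the separated molecules at B3LYP-D3(BJ)/def2-SVP in the gas phase. The set is completed by a barrier on the endo ortho path of 15.1 kcal/mol in electronic energy above the separated molecules at B3LYP-D3(BJ)/def2-SVP in the gas phase.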